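Student: When the diazo ketone meets the allyl ether, what happens to the bonds on the way to the ring, and how high is the climb?

Tutor: Let us begin at the reactant end, with both molecules still intact. One is `CC(=O)[CH:3]=[N+:1]=[N-:2]`. In it C3 carries the acetyl group and one hydrogen, C3 is drawn with a double bond to N1, and N1 with a double bond to the terminal N2; N1 bears the formal positive charge and N2 the negative one. The other is `COC[CH:5]=[CH2:9]`, where C5 carries the methoxymethyl group and is doubly bonded to the methylene end C9.

Now look at the product, `COC[C@H:5]1[N:2]=[N:1][C@@H:3](C(C)=O)[CH2:9]1`. It holds a ring of five atoms. Going round it, C5 is joined to N2, N2 to N1, N1 to C3, C3 to C9, and C9 back to C5. Comparing the drawings tells us what must happen. C3-C9 forms. N2-C5 forms. C3-N1 drops to a single bond, and C9-C5 drops to a single bond. The formal charges on the two nitrogen atoms are gone in the product.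

That leaves questions which the drawings cannot settle. Where on the path does the transition state lie? How do the two new bonds stand relative to one another there? How high is the barrier?

Two conventions come before any number. For the bonding, bond orders are Wiberg bond orders in the IAO basis and charges are IAO charges. For the energies, the level is B3LYP-D3(BJ)/def2-SVP in the gas phase and the energies are given in electronic energy, unless something else is named; a barrier is counted from the complex of the two partners.

Now we walk along the path and watch the two gaps that have to close, the one from C3 to C9 and the one from N2 to C5. In the calculation, 25% into the stretch of the path in which the bonds change, the electronic energy at B3LYP-D3(BJ)/def2-SVP in the gas phase stands at 16.0 kcal/mol above the complex of the two partners; C3-C9 is 2.39 Å long (bond order 0.18), N2-C5 is 2.36 Å long (0.17).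

The next thing to look for is the top of the profile. As the computed path has it, the transition state lies at 40% of the stretch of the path in which the bonds change, and judged by how far the bond changes have come, the transition state is early. At that place the reacting atoms form a ring of five atoms, with the acetyl carbonyl group turned s-trans to the reacting C3-N1 double bond. And the two new bonds there? By the computed bond orders, C3-C9 and N2-C5 are about equally far along at the transition state. As for the profile as a whole, the path has a single stage.

So how high is the climb? The path's own top corresponds to an 18.6 kcal/mol barrier in electronic energy above the complex of the two partners at B3LYP-D3(BJ)/def2-SVP in the gas phase. A second energy on the same geometries yields a 21.3 kcal/mol barrier in electronic energy above the complex of the two partners at ωB97M-V/def2-TZVP//B3LYP-D3(BJ)/def2-SVP in the gas phase.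

What remains is the product end, where the same two distances are worth reading once again, along with the energy. There, 100% into the stretch of the path in which the bonds change, the electronic energy at B3LYP-D3(BJ)/def2-SVP in the gas phase stands at 18.3 kcal/mol below the complex of the two partners; C3-C9 is 1.59 Å long (bond order 0.95), N2-C5 is 1.63 Å long (0.89).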